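A discussion of this case has to begin with what the forecaster had before it and what it lacked. It had the two structures, the bonds that change, the level and the medium; it had no energy, length, bond order or charge from the path. The step as drawn is `CC(C)(C)[C:7]1=[CH:8][CH2:3][S:5][CH:6]=[CH:1]1>>CC(C)(C)/[C:7]([CH:8]=[CH2:3])=[CH:1]/[CH:6]=[S:5]`. As drawn, from left to right, this step is a six-electron ring opening of a 2H-thiopyran, in which the bond from sulfur to the saturated ring carbon breaks, to an open-chain thiocarbonyl compound with a cis middle double bond.

The drawing alone gives a fair amount. The reactant ring has six atoms: S5, C3, C8, C7, C1 and C6. The tert-butyl group stands on C7, and C3 is the saturated ring carbon. One bond breaks, S5-C3. In the drawn open chain, S5-C6, C3-C8 and C7-C1 each rise to a double bond, while C8-C7 and C1-C6 each drop to a single bond. How high does the saddle point lie, how long is S5-C3 there, and what does the saddle point look like?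

The forecaster reasoned that a carbon-sulfur double bond is a weak pi bond with poor overlap. It reasoned that the single bond lost from the ring is a normal one. It concluded that the open product should lie well above the reactant. It reasoned that the saddle point should then look like the product. The forecaster inferred a late transition state on that account. The forecaster pictured a flexible ring around the large sulfur atom. It assumed that the cost should lie in reorganising bonds. It guessed a figure for the barrier on these lines, and it guessed a figure for the stretched S5-C3 bond at the saddle point.

For the energies that follow, unless something else is named, barriers are counted from the minimum at the reactant end of the path and given in free energy (low modes after Grimme, 1 M), in the gas phase, at ωB97M-V/def2-TZVP//B3LYP-D3(BJ)/def2-SVP. The opening of this ring comes out with a barrier of 30.7 kcal/mol above the minimum at the reactant end of the path, in free energy (low modes after Grimme, 1 M) at ωB97M-V/def2-TZVP//B3LYP-D3(BJ)/def2-SVP in the gas phase. The blind forecast of 32.0 kcal/mol for the barrier in free energy (low modes after Grimme, 1 M) above the minimum at the reactant end of the path at ωB97M-V/def2-TZVP//B3LYP-D3(BJ)/def2-SVP in the gas phase was 1.3 kcal/mol too high, which counts as a hit. Beyond the saddle point lies the open chain, with a reaction energy that comes to 25.3 kcal/mol between the minima at the two ends of the path, in free energy (low modes after Grimme, 1 M) at ωB97M-V/def2-TZVP//B3LYP-D3(BJ)/def2-SVP in the gas phase. The path runs in two stages through a single transition state, with no minimum between them.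

The geometry is the next matter. The optimised structures have S5-C3 measuring 1.83 Å at the reactant end of the path and S5-C3 measuring 2.66 Å at the transition state. The forecast of 2.45 Å for S5-C3 was 0.21 Å too short.

What remains is the electronic description of the saddle point, and here the bond orders are of Wiberg's kind, in the IAO basis and the charges are IAO charges, at B3LYP-D3(BJ)/def2-SVP. At the sulfur end of the breaking bond the calculation places 0.18 e on S5 at the reactant end of the path and -0.05 e on S5 at the transition state. At the carbon end there are -0.31 e on C3 at the reactant end of the path and -0.21 e on C3 at the transition state. The bond that breaks has an S5-C3 bond order of 0.26. The three bonds drawn double in the open chain show an S5-C6 bond order of 1.62, a C3-C8 bond order of 1.63 and a C7-C1 bond order of 1.46. The two bonds drawn single there show a C8-C7 bond order of 1.26 and a C1-C6 bond order of 1.33. S5-C3 has made 79% of its change in bond order. The blind forecast that the transition state would be late holds: the saddle point is late.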